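Next to the metal sit the groups that run this step, and we put them on the board with the whole complex around them: `[Rh+:2]<-1<-2<-3<-4(<-[c]5([c]4(C)[c-]3([c]2([c]51C)C)C)C)([O:5]C(=[O:4])C)[N:3](C(c1[cH:6]c(=O)[nH]c2c1c([nH]c(=O)n2CCC)=O)=O)OC>>[Rh+:2]1<-2<-3<-4<-5([N:3](OC)C(=O)c6[c:6]1c([nH]c1c6c([nH]c(=O)n1CCC)=O)=O)(<-[O:5]=C(C)[OH:4])<-[c]1([c]2(C)[c]5(C)[c]4([c-]31C)C)C`

The source of both geometries and energies is OrbMol v2, a neural network potential. In the starting complex Rh2 carries pentamethylcyclopentadienyl and acetate. The acetate reaches the metal through O5, and its other oxygen, O4, stays off the metal. The third neighbour is N3, an amide nitrogen carrying a methoxy group. Its carbonyl carbon hangs on a six-membered ring, a pyridone, and the ring atom beside that attachment is C6, the carbon that holds H6. The pyridone shares an edge with a second six-membered ring, which has two carbonyl groups and a propyl group on nitrogen. An arrow in the drawing shows a ligand atom that lends electrons to the metal, and arrows from neighbouring carbons stand for one side-on hold. The whole is neutral, as the charges drawn on the metal and on its ring cancel.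

Now we ask which atoms move. As drawn, Rh2-C6 and H6-O4 form, and C6-H6 breaks. We trace the new ring on the board: Rh2, C6, the neighbouring ring carbon, the amide carbonyl carbon and N3 make five members. The acetate ends as acetic acid, still on the metal through O5 and carrying the former H6 on O4. The step is a carbon-hydrogen cleavage at rhodium in which a bound carboxylate takes the hydrogen.

The drawing leaves the geometry open, and we take it question by question. Is C6 already at the metal at the start? The drawing omits it, but at the start C6 is in contact with Rh2. How does that contact develop along the path? Rh2-C6 is 2.19 Å in the transition state, against 2.40 Å in the first minimum and 2.03 Å in the second minimum. How far has the hydrogen travelled at the saddle? C6-H6 is 1.09 Å in the first minimum and 1.35 Å at the saddle point, and H6-O4 passes from 1.27 Å in the transition structure to 0.98 Å in the second minimum. Along what line does it cross? The angle C6-H6-O4 is 176° at the saddle point. What does the oxygen on the metal do meanwhile? Rh2-O5 moves from 2.09 Å in the first minimum to 2.12 Å at the saddle and to 2.20 Å in the second minimum. How does the new ring sit at the metal? The angle N3-Rh2-C6 is 76° at the transition state and 76° in the second minimum. And the two atoms that flank the metal on the acetate side? At the transition state the angle O5-Rh2-C6 comes to 96°.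

We turn to the energies. OrbMol v2 was fitted to ωB97M-V/def2-TZVPD; a small network taught at this level on similar steps corrected its electronic energies. The barrier starts from the form with one free carboxylate arm, not from the chelate. Gas-phase electronic energy is meant, measured from the first minimum. On this scale the path passes through a saddle point 8.2 kcal/mol above the start. The barrier is that of one starting conformer. Counted from the start, the final form is 1.3 kcal/mol lower. The second minimum then faces a return barrier of 9.5 kcal/mol. Zero-point energy is left out of the electronic energies. The earlier and later steps of the cycle were not calculated.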